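Let me start with what is drawn. `N#CC[N:4]=[N+:5]=[N-:2]` carries a cyanomethyl group on N4, the inner nitrogen of the azide chain. N5 stands in the middle of that chain. N2 is the bare terminal nitrogen. `CC(C)(C)OC[C:1]#[CH:6]` is a terminal alkyne. C1 bears the tert-butoxymethyl group and C6 bears only a hydrogen. Each partner therefore has one substituted end and one bare end. I fix that before going on.

The chain ends N2 and N4 must both bond to the alkyne carbons. Two bonds form, and I see two ways to pair the atoms. One pairing is `N#CC[N:4]=[N+:5]=[N-:2].CC(C)(C)OC[C:1]#[CH:6]>>CC(C)(C)OC[c:1]1[n:2][n:5][n:4](CC#N)[cH:6]1`, with N2-C1 and N4-C6 as its new bonds. The substituted carbon meets the terminal nitrogen, and I call this the substituted carbon at terminal nitrogen path. Its product is `CC(C)(C)OC[c:1]1[cH:6][n:4](CC#N)[n:5][n:2]1`, where the two groups stand on N4 and C1 with C6 between them. The other pairing is `N#CC[N:4]=[N+:5]=[N-:2].CC(C)(C)OC[C:1]#[CH:6]>>CC(C)(C)OC[c:1]1[n:4](CC#N)[n:5][n:2][cH:6]1`, with N4-C1 and N2-C6 as its new bonds. The substituted carbon meets the substituted nitrogen, and I call this the substituted carbon at substituted nitrogen path. Its product is `CC(C)(C)OC[c:1]1[cH:6][n:2][n:5][n:4]1CC#N`, where N4 and C1 are neighbouring ring atoms that carry the two groups. Either product has a ring of five atoms. Every atom of both partners ends up in the product, and only the arrangement differs. That is the whole fork.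

What might the structures alone lead one to anticipate? The forecaster reasoned that neither partner was strongly polarised. It expected that the two orientations would be close in energy. The forecaster pictured the cyanomethyl arm on N4 approaching C1 in one pairing, and it expected the two arms to get in each other's way there. With N4 on the bare carbon C6, the two arms should stay apart. The forecaster judged that C6 would carry the larger frontier orbital coefficient. It argued that N4 would be the more nucleophilic nitrogen and that pairing it with C6 would help as well. The forecaster expected that the substituted carbon at terminal nitrogen path would have the lower barrier. It guessed a figure for the gap as well.

On to the energies: what follows is electronic energy at ωB97M-V/def2-TZVP on geometries from B3LYP-D3(BJ)/def2-SVP in the gas phase, with each barrier counted from the separated molecules, wherever nothing else is named. The blind forecast that the substituted carbon at terminal nitrogen path would have the lower barrier does not hold: the barrier in electronic energy above the separated molecules at ωB97M-V/def2-TZVP//B3LYP-D3(BJ)/def2-SVP in the gas phase on the substituted carbon at terminal nitrogen path, 17.4 kcal/mol, is higher than that on the substituted carbon at substituted nitrogen path, 13.4 kcal/mol. As for the size of the gap, the blind forecast of 1.5 kcal/mol for the gap by which the substituted carbon at terminal nitrogen path would lie below the other, both barriers taken in electronic energy above the separated molecules at ωB97M-V/def2-TZVP//B3LYP-D3(BJ)/def2-SVP in the gas phase, came out 5.5 kcal/mol too large.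

I want to see the two saddle points now, one at a time, bond by bond. For the progress of each bond, bond orders are Wiberg bond orders in the IAO basis, at B3LYP-D3(BJ)/def2-SVP. I begin with the substituted carbon at terminal nitrogen path. Are its two new bonds equally long? N4-C6 at the transition state of the substituted carbon at terminal nitrogen path, 2.21 Å, and N2-C1, 2.19 Å, are about the same. How far have they come? N4-C6 has covered 21% of the way to its product bond order at the transition state of the substituted carbon at terminal nitrogen path, and N2-C1 has covered 21% of the way to its product bond order. I can state the balance of the pair directly: N4-C6 and N2-C1 are about equally far along at the transition state of the substituted carbon at terminal nitrogen path.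

Now I move to the substituted carbon at substituted nitrogen path and ask the same two questions. Are its two new bonds equally long? N4-C1 at the transition state of the substituted carbon at substituted nitrogen path, 2.22 Å, is longer than N2-C6, 2.16 Å. How far have they come? N4-C1 has covered 20% of the way to its product bond order at the transition state of the substituted carbon at substituted nitrogen path, and N2-C6 has covered 23% of the way to its product bond order. The balance of this pair is plain too: at the transition state of the substituted carbon at substituted nitrogen path, N2-C6 and N4-C1 are about equally far along.

Where on the way from the partners to the ring do the two saddle points stand? The transition state is early in both paths.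

I set the two barriers side by side now and commit to the comparison. The barrier in electronic energy above the separated molecules at ωB97M-V/def2-TZVP//B3LYP-D3(BJ)/def2-SVP in the gas phase of the substituted carbon at substituted nitrogen path lies 4.0 kcal/mol below that of the substituted carbon at terminal nitrogen path. The substituted carbon at substituted nitrogen path is favoured over the substituted carbon at terminal nitrogen path, of the paths computed.

What about the two product sides, each with its own ring? The reaction energy in electronic energy between the separate, relaxed molecules of the two sides at ωB97M-V/def2-TZVP//B3LYP-D3(BJ)/def2-SVP in the gas phase on the substituted carbon at substituted nitrogen path, -79.3 kcal/mol, is lower than that on the substituted carbon at terminal nitrogen path, -76.0 kcal/mol.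

One more pair of barriers remains for me to look at, taken on the same geometries. The barrier in electronic energy above the separated molecules at B3LYP-D3(BJ)/def2-SVP in the gas phase on the substituted carbon at substituted nitrogen path, 6.3 kcal/mol, is lower than that on the substituted carbon at terminal nitrogen path, 11.7 kcal/mol.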